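`C[C:7](C)=[CH2:6].[H]/N=[C:4](/C)[NH2:1]`

Two methyl groups sit on C7 of isobutene, and its other alkene carbon, C6, is a methylene end with two hydrogens; in the amidine, C4 carries a methyl group, an imine nitrogen and the amino nitrogen N1, which bears two hydrogens: `C[C:7](C)=[CH2:6].[H]/N=[C:4](/C)[NH2:1]>>[H]/N=[C:4](/C)[CH2:6][C:7](C)(C)[NH2:1]`. A carbon-carbon bond forms, a carbon-nitrogen bond forms, a carbon-nitrogen bond breaks and a carbon-carbon double bond becomes a single bond: this step and the other members of its class, steps that start from two molecules, taken from a public data set and computed anew, share this pattern of bonds. Membership goes by the changing bonds and by which of them share an atom, not by what else the molecules bear; the largest member has 10 non-hydrogen atoms.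

Read the way I read any scheme, the alkene ends up inserted in the bond between the amidine carbon and its amino nitrogen. Each molecule brings a pair of atoms to the change: C6 and C7 from isobutene, C4 and N1 from the amidine. C4-C6 forms between the amidine carbon and the methylene end of the alkene. N1-C7 forms between the amino nitrogen and the carbon with the two methyl groups. C4-N1 breaks, and C7-C6 drops to a single bond. At the saddle point the reacting atoms N1, C4, C6 and C7 form a ring of four atoms. In the product, C4 is an imine carbon bearing its methyl group and C6, while C7 bears the amino group and has four non-hydrogen neighbours.

B3LYP-D3(BJ)/def2-SVP, gas phase, for energies, geometries and harmonic frequencies alike; in this class two molecules meet at the saddle point, and both barriers count from the separated molecules. Zero-point energy is what a molecule's vibrations keep at absolute zero; a barrier takes in its change from starting point to saddle point. This step has an electronic barrier of 59.0 kcal/mol; with zero-point energy it stands at 59.7 kcal/mol: a correction of +0.7 kcal/mol. Four in five of 210 counted steps of the class show a correction from +0.3 kcal/mol to +1.9 kcal/mol, median +1.1 kcal/mol; this step's correction lies inside that range. With 1.1 kcal/mol added, the electronic barrier met the barrier with zero-point energy within 0.8 kcal/mol in at least four of five counted steps; the same serves for a further step of the class. Here: 59.0 kcal/mol plus 1.1 kcal/mol makes 60.1 kcal/mol, against 59.7 kcal/mol computed: 0.4 kcal/mol apart, inside the margin.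

How often such an estimate holds was counted on some computed cases of the class; for further cases it may hold less often.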